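The bonds to be made and broken can be read straight off the drawing `C/[CH:3]=[S+:9]/[O-:4].CC(=O)[C:5]#[CH:2]>>CC(=O)[C:5]1=[CH:2][O:4][S:9][C@H:3]1C`: C3-C5 and O4-C2 are the new ones, and nothing is cut outright. Look at the two starting materials. In `C/[CH:3]=[S+:9]/[O-:4]`, C3 carries a methyl group and one hydrogen and is double-bonded to S9, and S9 carries O4. As drawn, S9 bears a plus charge and O4 a minus charge. The other partner, `[CH:2]#[C:5]C(C)=O`, is a terminal alkyne with an acetyl group: C5 carries the acetyl group, C2 carries the hydrogen, and the triple bond runs between them.

Now line up the ends. The chain C3, S9, O4 has a carbon at one end and an oxygen at the other, and the alkyne offers two carbons. C3 joins C5, the carbon with the acetyl group, and O4 joins C2, the carbon with the hydrogen. The opposite pairing, C3 on C2 and O4 on C5, gives a different product from the one drawn here. Both ends of the chain end up tied to the alkyne, so a ring closes.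

Walk round the product `CC(=O)[C:5]1=[CH:2][O:4][S:9][C@H:3]1C`: C5, C2, O4, S9, C3 and back to C5, a ring of five atoms. C3-S9 drops to a single bond, and C5-C2 drops to a double bond. S9-O4 is drawn as a single bond on both sides. The acetyl group stays on C5, with its carbon-oxygen double bond drawn the same throughout, and the methyl group stays on C3, which is now a stereocentre. The plus and minus charges drawn on S9 and O4 are gone, and every atom of the product is drawn neutral. At the saddle point the reacting atoms form a ring of five atoms, C3, S9, O4, C2 and C5.

How high is the barrier to this step?

Energies are electronic, at B3LYP-D3(BJ)/def2-SVP; the barrier is counted from the complex of the two partners; each number in a solvent rests on single points at the gas-phase geometries and is set against the gas phase; 0.5 kcal/mol or less counts as about the same. For this step the calculation finds a barrier of 14.7 kcal/mol in the gas phase. In acetonitrile the conductor-like model lowers the barrier by 0.7 kcal/mol and SMD lowers it by 1.1 kcal/mol. In toluene the conductor-like model lowers the barrier by 0.3 kcal/mol and SMD lowers it by 0.5 kcal/mol: both count as about the same as in the gas phase. Acetonitrile and toluene leave the barrier about where the other does, 0.4 kcal/mol apart, both in the conductor-like model. Charges are IAO charges. The labelled atoms are, as drawn, C3, S9 and O4 of `C/[CH:3]=[S+:9]/[O-:4]` and C5 and C2 of `[CH:2]#[C:5]C(C)=O`; at them C3-C5 and O4-C2 form, C3-S9 drops to a single bond and C5-C2 drops to a double bond. Signs aside, the labelled atoms bear 0.47 e less charge at the transition state than at the reactant end of the path. Of every 100 steps computed alike whose labelled atoms bear over 0.10 e less charge, signs aside, at the transition state, acetonitrile in the conductor-like model lowers the barrier in 31, leaves it about the same in 37 and raises it in 32: this step is one of the 31 with the lower barrier; in SMD acetonitrile lowers this step's barrier. Oxidised sulfur needs a larger basis than def2-SVP. On the same geometries the more reliable ωB97M-V/def2-TZVP gives this step a gas-phase barrier of 22.0 kcal/mol.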